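What barrier does the methyl radical face in `[cH:1]1oc([c:4]([cH:5]1)-c1ccccc1)C1C2CCN(CC2)C=1.[CH3:7]>>C1CC2CCN1C=C2C1O[C@H:1]([CH:5][C:4]=1c1ccccc1)[CH3:7]`, and how long is the forming bond at the transition state?

The forecaster pictured a tetrahedral C1 in the product, with the unpaired electron spread from C5 through C4 and on to the ring carbon that bears the bicyclic vinyl group. It reasoned that the nitrogen of the neighbouring alkene would extend this radical as an enamine-like donor (a mistake, as the lone pair of this bridgehead nitrogen is held orthogonal to the alkene's π system), with the phenyl group on C4 helping to a lesser degree. The forecaster argued that the strong new carbon-carbon bond and this delocalisation should more than repay what the ring gives up, so that the step should be clearly exothermic.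

From there the forecaster concluded that the transition state should come early, with a long forming bond and little pyramidalisation at C1. It judged that a nearly neutral methyl radical should meet little obstruction at a ring carbon bearing only hydrogen, and it assumed that the phenyl group and the bicyclic unit would be too remote to matter. The forecaster argued that the extended conjugation should ease the electronic barrier somewhat, although an early transition state would feel only part of the product's delocalisation. The forecaster reasoned that the free energy barrier should be dominated by the cost of joining two species. It expected lost translation and rotation to make up that cost, partly offset by new soft modes.

Now let us put the calculation beside that reasoning, one quantity at a time.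

The step is an attack of a small carbon radical on a ring carbon of a five-membered aromatic ring.

Numbers mean gas-phase free energy (1 atm, 298 K, low modes after Grimme), counted from the isolated molecules.

Coordinates and energies were computed with a neural network potential named OrbMol v2.

Taking the two sides of the step first, the calculation gives a reaction energy of -20.1 kcal/mol between the separate, relaxed molecules of the two sides.

How high is the climb between them? The methyl radical faces a barrier that comes to 16.6 kcal/mol, and the blind forecast of 14.0 kcal/mol for the barrier lies 2.6 kcal/mol under the calculated value. The barrier comes from one initial conformer.

Now look at the geometry, beginning inside the ring. The three structures show a C1-C5 separation of 1.35 Å in the path's first minimum, a C1-C5 distance of 1.38 Å in the transition structure and a C1-C5 distance of 1.49 Å at the product end. The neighbouring ring bond has C5-C4 at 1.43 Å at the reactant end, a C5-C4 distance of 1.42 Å at the saddle and a C5-C4 distance of 1.35 Å in the path's last minimum.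

That leaves the bond between the methyl carbon and the ring. The product has C1-C7 measuring 1.52 Å in the path's last minimum. The saddle point shows C1-C7 at 2.27 Å at the saddle, and the guess of 2.30 Å for C1-C7 is 0.03 Å longer than the calculated value. The potential was fitted to ωB97M-V with def2-TZVPD. The energy of the separated reactants was raised by four tenths of a kcal/mol, to agree with DFT on like steps.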